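`CO[C:8]([C:7](C)=[CH2:6])=[CH2:4].FC(F)[CH:1]=[O:3]`

One group changes, and I start there. The group on C1 is difluoromethyl in one reaction and oxazol-2-yl in the other. Everything else stays put. I write the difluoromethyl reaction out: `CO[C:8]([C:7](C)=[CH2:6])=[CH2:4].FC(F)[CH:1]=[O:3]>>CO[C:8]1=[C:7](C)[CH2:6][O:3][C@@H:1](C(F)F)[CH2:4]1`. The oxazol-2-yl reaction reads the same way around its reacting atoms: `CO[C:8]([C:7](C)=[CH2:6])=[CH2:4].c1coc([CH:1]=[O:3])n1>>CO[C:8]1=[C:7](C)[CH2:6][O:3][C@H:1](c2ncco2)[CH2:4]1`.

Now I read the atoms. C1 is the aldehyde carbon and O3 is its oxygen. C4 and C6 are the two methylene ends of the diene `[CH2:6]=[C:7](C)[C:8](=[CH2:4])OC`. C8 carries the methoxy group and C7 carries the methyl group. C4-C1 forms. C6-O3 forms. Two bonds form, and a ring of six atoms closes in the product. C8-C7 rises to a double bond. C4-C8 and C7-C6 drop to single bonds, and so does C1-O3.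

The changed group stands directly on C1, an atom that gains a bond. O3 gains a bond as well, one atom away from C1.

I list what is open. What does the swap do to the barrier? How long is each new bond at the transition state? How evenly do the two bonds form? Where does the step end?

Before any energy I fix the convention: the level is ωB97M-V/def2-TZVP//B3LYP-D3(BJ)/def2-SVP in the gas phase, the energies are given in electronic energy and a barrier is counted from the separated molecules, unless something else is named. Each member's transition state is the exo one; the endo paths are not compared here. In the calculation, going from the difluoromethyl member to the oxazol-2-yl member raises the barrier in electronic energy above the separated molecules at ωB97M-V/def2-TZVP//B3LYP-D3(BJ)/def2-SVP in the gas phase by 5.8 kcal/mol, from 15.8 kcal/mol to 21.6 kcal/mol.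

I hold on to that and turn to the transition states. The group stands on C1. The bond to ask about now is C4-C1. How long is it in each member? C4-C1 at the transition state of the oxazol-2-yl member, 2.02 Å, is longer than that bond at the transition state of the difluoromethyl member, 1.88 Å. I move on to the other new bond, C6-O3, at the oxygen. What is its length? C6-O3 at the transition state of the oxazol-2-yl member, 2.01 Å, is shorter than that bond at the transition state of the difluoromethyl member, 2.30 Å.

Lengths alone are one view, and I want bond orders too. By bond order is meant the Wiberg bond order in the IAO basis, at B3LYP-D3(BJ)/def2-SVP. Which new bond has come further in the difluoromethyl member? C4-C1 is further along than C6-O3 at the transition state of the difluoromethyl member. How far have the two forming bonds come on average in each member? The mean share of their change in bond order that the two forming bonds have made at the transition state of the difluoromethyl member, 39%, and that at the transition state of the oxazol-2-yl member, 44%, are about the same. How evenly do they change? The synchronicity at the transition state of the oxazol-2-yl member, 0.84, is larger than that at the transition state of the difluoromethyl member, 0.57. Where on the path does each saddle point stand? The transition state of the difluoromethyl member is early, and the transition state of the oxazol-2-yl member is central.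

Where does each step end, once the ring is closed? In the calculation, the reaction energy in electronic energy between the separate, relaxed molecules of the two sides at ωB97M-V/def2-TZVP//B3LYP-D3(BJ)/def2-SVP in the gas phase for the oxazol-2-yl member, -25.8 kcal/mol, is higher than that for the difluoromethyl member, -31.3 kcal/mol.

Does the C6-O3 distance at the transition state go along with the barrier here?

In this pair the lower barrier in electronic energy above the separated molecules at ωB97M-V/def2-TZVP//B3LYP-D3(BJ)/def2-SVP in the gas phase goes with the longer C6-O3 distance at the transition state.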